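Notes to self on the methyl-shift step. What the forecaster could see: the two drawn structures, the bonds that change, the level and the medium. What it could not see: any length, any bond order, any energy from the calculation.

The structures, for my own orientation. The reactant is `[H]/[N:2]=[C:8](/N)N(C)C[CH:5]([NH2:9])[CH3:4]` and the product is `[H]/[N:9]=[CH:5]/CN(C)[C:8](N)([NH2:2])[CH3:4]`. The methyl carbon C4 sits on C5, which also carries the amino nitrogen N9 with H9. Across a methylene and a methylated nitrogen lies C8, drawn with a double bond to N2. C5-C4 breaks and C4-C8 forms. N9-H9 breaks and N2-H9 forms. C5-N9 rises to a double bond, and C8-N2 drops to a single bond. The reacting atoms form a ring of six atoms at the saddle point.

Now the forecast. The forecaster reasoned that the electrons move round a closed loop through these six atoms. It thought the methyl migration should be the expensive part, because a saturated carbon would have to pass between its two partner carbons with both bonds stretched. In the forecaster's view a methyl group would have nothing to stabilise such a bridging position. It reasoned that C8 could take up the incoming pair through its double bond, and that the amino group should help the leaving end. The forecaster judged that neither effect would rescue an alkyl shift, so it expected a barrier beyond thermal reach. It pictured the methyl carbon close to symmetric between its two partners. The proton transfer between the nitrogens was expected to be the easy part, with the hydrogen about midway. The forecaster concluded that the bond changes would be balanced between the two ends, so the saddle point should be central.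

On to the geometry of the optimised saddle point, starting with the breaking carbon-carbon bond. It starts from a C5-C4 distance of 1.53 Å at the reactant end of the path, and the saddle point has a C5-C4 distance of 2.19 Å at the transition state. The forecast of 2.15 Å for C5-C4 is 0.04 Å shorter than the calculated value and counts as a hit. The other side of the methyl group shows a C4-C8 distance of 2.40 Å, against a C4-C8 distance of 1.54 Å at the product end of the path.

Next the hydrogen. The computed structure has an N2-H9 distance of 1.06 Å at the transition state, with an N9-H9 distance of 1.75 Å. The hydrogen thus lies further towards N2 than the roughly midway position that the forecaster expected. For the forming N-H bond, the forecast of 1.25 Å for N2-H9 is 0.19 Å longer than the calculated value.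

How far has each bond come? A convention to fix before that: the bond orders are of Wiberg's kind, in the IAO basis and the charges are IAO charges, at B3LYP-D3(BJ)/def2-SVP. On the hydrogen side, N9-H9 stands at 85% of its change in bond order at the transition state, and N2-H9 stands at 82% of its change in bond order. On the carbon side, C5-C4 stands at 58% of its change in bond order, while C4-C8 stands at 25% of its change in bond order. Over the set, the four forming and breaking bonds have made 63% of their change in bond order on average. Worth noting as well is a synchronicity of 0.78 at the transition state. Along the path itself, along the path N9-H9 and N2-H9 change together, and along the path N2-H9 changes before C4-C8. The methyl carbon carries a charge of -0.40 e on C4 at the reactant end of the path and a charge of -0.62 e on C4 at the transition state. Position of the saddle point: the blind forecast that the transition state would be central does not hold: this is a late transition state.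

Finally the energies. Convention for these notes: energies are given in electronic energy at ωB97M-V/def2-TZVP//B3LYP-D3(BJ)/def2-SVP in the gas phase, unless something else is named, and a barrier is counted from the minimum at the reactant end of the path. Between the two minima the calculation finds a reaction energy in electronic energy between the minima at the two ends of the path at ωB97M-V/def2-TZVP//B3LYP-D3(BJ)/def2-SVP in the gas phase that comes to 19.8 kcal/mol. The climb was evaluated at three levels on the same geometries. One of them gives a barrier in electronic energy above the minimum at the reactant end of the path at B3LYP-D3(BJ)/def2-SVP in the gas phase that comes to 80.1 kcal/mol. A second yields a barrier in electronic energy above the minimum at the reactant end of the path at M06-2X/def2-TZVP//B3LYP-D3(BJ)/def2-SVP in the gas phase that comes to 86.7 kcal/mol. The third, the one to keep, comes out as a barrier in electronic energy above the minimum at the reactant end of the path at ωB97M-V/def2-TZVP//B3LYP-D3(BJ)/def2-SVP in the gas phase that comes to 85.9 kcal/mol. The blind forecast of 86.0 kcal/mol for the barrier in electronic energy above the minimum at the reactant end of the path at ωB97M-V/def2-TZVP//B3LYP-D3(BJ)/def2-SVP in the gas phase lies 0.1 kcal/mol over the calculated value and counts as a hit.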